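Trust only what is drawn, and begin at the reactant end of the path, where two separate molecules stand: `[CH:5]#[N+:2][CH2-:9].Cc1ccc([C:4]#[C:1]C)cc1>>Cc1ccc([C:4]2=[C:1](C)[CH2:9][N:2]=[CH:5]2)cc1`. The step drawn here, read from left to right, is a 1,3-dipolar cycloaddition of a nitrile ylide to an alkyne.

Check the left side atom by atom. In the ylide, C5 carries one hydrogen and a triple bond to N2. N2 bears the formal positive charge. C9, a methylene end bonded to N2, bears the formal negative charge. So C5, N2 and C9 make a chain, with C5 and C9 at its two ends. In the alkyne, C4 carries the methylphenyl ring, C1 carries a methyl group, and C4-C1 is drawn as a triple bond.

Now check the right side. The methylphenyl ring still stands on C4, and the methyl group still stands on C1. The drawing joins C5 to C4 and C9 to C1: C5-C4 is a new bond, and C9-C1 is a new bond. Two bonds form, and none is drawn as breaking. The product as drawn holds a five-membered ring with one nitrogen in it. Walk round that ring and test each link: C4 is double-bonded to C1, C1 is singly bonded to C9, C9 is singly bonded to N2, N2 is double-bonded to C5, and C5 is singly bonded to C4.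

The drawing stops there; it carries no energy and no distance. For those the calculation has to speak, and its terms come first. Energies are given in electronic energy at B3LYP-D3(BJ)/def2-SVP in the gas phase, unless something else is named, and a barrier is counted from the complex of the two partners. Further, by bond order is meant the Wiberg bond order in the IAO basis, by charge the IAO charge.

Take the pairs C5, C4 and C9, C1: how far apart do they stand along the path? 25% into the stretch of the path in which the bonds change, the electronic energy at B3LYP-D3(BJ)/def2-SVP in the gas phase stands at 15.9 kcal/mol above the complex of the two partners; C5-C4 is 2.51 Å long (bond order 0.17), C9-C1 is 2.41 Å long (0.22).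

And the transition state, where does it lie? The transition state comes at 26% of the stretch of the path in which the bonds change.

Is that early or late, judged by the bonds themselves? Judged by how far the bond changes have come at the transition state, 20% on average (under 40% early, over 60% late), the transition state is early; the per cent of the stretch says where it lies on the way, which is another measure.

How high is the barrier, then? The calculation gives a 15.9 kcal/mol barrier in electronic energy above the complex of the two partners at B3LYP-D3(BJ)/def2-SVP in the gas phase. Beside it stands a 16.8 kcal/mol barrier in electronic energy above the complex of the two partners at ωB97M-V/def2-TZVP//B3LYP-D3(BJ)/def2-SVP in the gas phase.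

The path has a single stage.

Test C5-C4 and C9-C1 once more: what do they show at the next point? 52% into the stretch of the path in which the bonds change, the electronic energy at B3LYP-D3(BJ)/def2-SVP in the gas phase stands at 3.5 kcal/mol above the complex of the two partners; C5-C4 is 2.22 Å long (bond order 0.50), C9-C1 is 2.06 Å long (0.62).

At 52% of that stretch the path is not yet at its end: the energy there lies 87.0 kcal/mol above the minimum at the product end of the path. The step comes to a -83.5 kcal/mol reaction energy in electronic energy between the minima at the two ends of the path at B3LYP-D3(BJ)/def2-SVP in the gas phase.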